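The hydrogen member: `[CH:4]#[N+:1][CH2-:2].COC(=O)OC[C:6]#[CH:5]>>COC(=O)OC[C:6]1=[CH:5][CH:4]=[N:1][CH2:2]1`. The phenyl member: `c1ccc([C:4]#[N+:1][CH2-:2])cc1.COC(=O)OC[C:6]#[CH:5]>>COC(=O)OC[C:6]1=[CH:5][C:4](c2ccccc2)=[N:1][CH2:2]1`. Taken from left to right as drawn, each of the two reactions is a 1,3-dipolar cycloaddition of a nitrile ylide to an alkyne.

Same in both: the alkyne `COC(=O)OC[C:6]#[CH:5]`, where C5 carries a hydrogen and C6 carries a methylene linked through oxygen to the methyl carbonate. Same too is the skeleton of the ylide: C4 triple-bonded to N1, and N1 bonded to the methylene carbon C2, with a formal plus charge on N1 and a formal minus charge on C2. The left-hand side of each member is two separate molecules: a nitrile ylide, `[CH:4]#[N+:1][CH2-:2]` in the hydrogen member and `c1ccc([C:4]#[N+:1][CH2-:2])cc1` in the phenyl member, and that alkyne. The right-hand side of each member is one molecule with a five-membered ring, `COC(=O)OC[C:6]1=[CH:5][CH:4]=[N:1][CH2:2]1` for the hydrogen member and `COC(=O)OC[C:6]1=[CH:5][C:4](c2ccccc2)=[N:1][CH2:2]1` for the phenyl member. Its ring atoms, in order, are N1, C4, C5, C6, C2.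

Two bonds are new on the right-hand side, C4-C5 and C2-C6, each joining an end of the ylide to an alkyne carbon. No link between two atoms is gone. C5-C6 is drawn triple on the left and double on the right, the carbon-nitrogen triple bond of the ylide is drawn double on the right, and the formal charges are gone.

The one group changed is the group on C4: a hydrogen in the hydrogen member, a phenyl ring in the phenyl member. On the left-hand side it sits on C4, the atom triple-bonded to N1. On the right-hand side it sits on C4 as a ring atom, double-bonded to N1 and bonded to C5. On both sides it stands on an atom whose bonds change, C4 being one end of the new bond C4-C5.

One definition serves both members: right-hand side less left-hand side, taken between the separate, relaxed molecules of the two sides; two reaction energies within 1.0 kcal/mol of each other are too close to call; otherwise the more negative one is named as the lower; only the medium changes; the reaction energies stay electronic and at B3LYP-D3(BJ)/def2-SVP; structures are not part of the comparison: reactants and products are the gas-phase ones in both media. Taken in the gas phase, the reaction energy is -95.7 kcal/mol in the hydrogen member's case and -96.7 kcal/mol in the phenyl member's: too close to call, the difference being 1.0 kcal/mol. In a conductor-like polarizable continuum model of acetonitrile the hydrogen member shows a reaction energy of -94.1 kcal/mol, the phenyl member one of -95.4 kcal/mol; the difference comes to 1.3 kcal/mol, and the lower value belongs to the phenyl member. Subtracting the hydrogen member's reaction energy from the phenyl member's gives the energy of a formal exchange: the phenyl member's reaction forwards, the hydrogen member's backwards. The step from the gas phase to the conductor-like model of acetonitrile changes the reaction energy of the hydrogen member by +1.6 kcal/mol and that of the phenyl member by +1.3 kcal/mol; the difference reads -1.0 kcal/mol in the gas phase and -1.3 kcal/mol in the conductor-like model of acetonitrile and so changes by 0.3 kcal/mol. In this class, where 175 pairs of 187 reactions are counted, this change of medium shifts a reaction energy by 1.0 kcal/mol and the difference within a pair by 0.3 kcal/mol, median sizes; in eight pairs out of ten the difference changes by at most 0.6 kcal/mol; a lower member can be named in the gas phase in 99 pairs: in the conductor-like model of acetonitrile the same member is lower in 87, the other in none, and the call is too close in 12; this pair is one of the pairs counted for the class. On a further pair from this class, estimate the difference in the conductor-like model of acetonitrile by the one in the gas phase; eight times out of ten the two lie within 0.6 kcal/mol; the ranking is kept in 87 of 99 ranked pairs; one reaction energy alone shifts by 1.0 kcal/mol in the median, at least double the 0.3 kcal/mol of a difference; the accuracy of the continuum model is not what these counts test. The rule, applied to this pair, misses by 0.3 kcal/mol, within the 0.6 kcal/mol allowed; the call is too close in the gas phase; in the conductor-like model of acetonitrile the lower reaction energy belongs to the phenyl member.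

How often such an estimate holds was counted on some computed cases of the class; for further cases it may hold less often.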